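The task is to follow the step `FC(F)(F)[C:8](=[O:4])[C@:9]1([O-:6])CC[CH2:5]1>>FC(F)(F)[C@@:8]1([O-:4])[C:9](=[O:6])CC[CH2:5]1` along its path, to place its transition state, and to state how high its barrier stands.

C5-C8 has to form and C9-C5 has to break; these are the two bonds made and broken in the drawing. The reactant `[O:4]=[C:8](C(F)(F)F)[C:9]1([O-:6])CC[CH2:5]1` holds a four-membered carbon ring. The product `[O:6]=[C:9]1CC[CH2:5][C@@:8]1([O-:4])C(F)(F)F` holds a five-membered carbon ring. On the left of the arrow, C5 is a ring methylene carbon bonded to C9. C9 is a ring carbon that carries O6, the oxygen with the formal negative charge, and it also carries C8. C8 is the carbonyl carbon, double-bonded to O4 and joined to the trifluoromethyl group. On the right of the arrow, C8 is the ring carbon that carries O4, now the oxygen with the formal negative charge, and the trifluoromethyl group. C9 is now the ring carbonyl carbon with O6. C8-O4 drops to a single bond and O6-C9 rises to a double bond.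

As drawn, from left to right, this step is an alpha-ketol rearrangement of an alkoxide, a carbon group passing from the carbinol carbon to the carbonyl carbon.

The drawing names the atoms and bonds involved; the heights along the path and the place of the transition state come from the calculation. The setting, unless another is named: electronic energy, B3LYP-D3(BJ)/ma-def2-SVP (with p functions on hydrogen), a conductor-like polarizable continuum model of water, with a barrier measured from the minimum at the reactant end of the path; the geometries were optimised in that medium too. By bond order is meant the Wiberg bond order in the IAO basis. The path has a single stage.

The atom to watch along the path is C5, bonded to C9 on the left of the arrow and to C8 on the right. 2% into the stretch of the path in which the bonds change, the electronic energy at B3LYP-D3(BJ)/ma-def2-SVP (with p functions on hydrogen) in a conductor-like polarizable continuum model of water stands at 2.8 kcal/mol above the minimum at the reactant end of the path; C5-C8 is 2.44 Å long (bond order 0.03), C9-C5 is 1.61 Å long (0.87).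

Where does the transition state lie? The transition state is reached at 40% of the stretch of the path in which the bonds change. What do C5-C8 and C9-C5 look like there? 40% into the stretch of the path in which the bonds change, the electronic energy at B3LYP-D3(BJ)/ma-def2-SVP (with p functions on hydrogen) in a conductor-like polarizable continuum model of water stands at 7.6 kcal/mol above the minimum at the reactant end of the path; C5-C8 is 2.27 Å long (bond order 0.22), C9-C5 is 1.91 Å long (0.52). How far have the two changing bonds come at that point? At the transition state the two forming and breaking bonds stand, on average, at 34% of their change in bond order; under 40% counts as early and over 60% as late, so it is early; the per cent of the stretch measures something else, the place on the way.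

How high is the barrier? The calculation gives a barrier that comes to 7.6 kcal/mol above the minimum at the reactant end of the path, in electronic energy at B3LYP-D3(BJ)/ma-def2-SVP (with p functions on hydrogen) in a conductor-like polarizable continuum model of water. Beside it stands a barrier that comes to 9.1 kcal/mol above the minimum at the reactant end of the path, in electronic energy at ωB97M-V/def2-TZVP//B3LYP-D3(BJ)/ma-def2-SVP (with p functions on hydrogen) in a conductor-like polarizable continuum model of water.

Beyond the transition state, the atoms to read are again C5, C8 and C9. 99% into the stretch of the path in which the bonds change, the electronic energy at B3LYP-D3(BJ)/ma-def2-SVP (with p functions on hydrogen) in a conductor-like polarizable continuum model of water stands at 17.4 kcal/mol below the minimum at the reactant end of the path; C5-C8 is 1.62 Å long (bond order 0.88), C9-C5 is 2.21 Å long (0.04). The path goes on beyond the point at 99% of that stretch: the energy there is still 13.3 kcal/mol above the minimum at the product end of the path. The step comes out with a reaction energy of -30.7 kcal/mol between the minima at the two ends of the path, in electronic energy at B3LYP-D3(BJ)/ma-def2-SVP (with p functions on hydrogen) in a conductor-like polarizable continuum model of water.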